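`COC[C:7](=[O:4])/[CH:8]=[C:2](/C)[O:6][C:9](C)=O>>COC/[C:7]([O:4][C:9](C)=O)=[CH:8]/[C:2](C)=[O:6]`

`C[C:9](=O)[O:6]/[C:2](C)=[CH:8]\[C:7](c1ccoc1)=[O:4]>>C[C:9](=O)[O:4]/[C:7](c1ccoc1)=[CH:8]\[C:2](C)=[O:6]`

As drawn, from left to right, either reaction is a 1,5-shift of an acyl group between the two oxygens of an enol ester of a 1,3-dicarbonyl compound.

Both the methoxymethyl member and the 3-furyl member share one reacting framework: C2 carries a methyl group and the ester oxygen O6, C2 is double-bonded to C8, and C8 is joined to the ketone carbon C7, whose oxygen is O4. O6 bears the acetyl group through its carbonyl carbon C9, and the chain O6, C2, C8, C7, O4 links the two oxygens. In both reactions O4-C9 forms and O6-C9 breaks, and C9 keeps its methyl group and its carbonyl oxygen. Along the chain, C2-O6 rises to a double bond, O4-C7 drops to a single bond, C7-C8 rises to a double bond and C8-C2 drops to a single bond.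

The one group that differs is the substituent on C7: a methoxymethyl group, bound through its methylene carbon, or a furan ring, bound through a ring carbon. C7 neither forms nor breaks a bond as drawn; it stands next to O4, the atom that receives C9. In each product, C7 keeps that group, is double-bonded to C8 and carries the acetyl group through O4, while C2 is a ketone carbon bearing its methyl group and O6.

Both levels use one set of geometries, optimised at B3LYP-D3(BJ)/def2-SVP; the zero of both barriers is the reactant at its lowest located minimum; the numbers compared are electronic energies in the gas phase; at 1.0 kcal/mol or less a gap counts as too close to call. At B3LYP/def2-SVP one finds a barrier of 12.7 kcal/mol for the methoxymethyl member and of 12.2 kcal/mol for the 3-furyl member, a gap of 0.5 kcal/mol: too close to call. The methoxymethyl member's barrier stands at 13.3 kcal/mol and the 3-furyl member's at 12.1 kcal/mol at B3LYP-D3(BJ)/def2-SVP; between the two lies a gap of 1.2 kcal/mol, the 3-furyl member being the lower. Between B3LYP/def2-SVP and B3LYP-D3(BJ)/def2-SVP the two barriers move by +0.6 kcal/mol (the methoxymethyl member) and -0.1 kcal/mol (the 3-furyl member); the gap, the 3-furyl member's barrier less the methoxymethyl member's, goes from -0.5 kcal/mol to -1.2 kcal/mol: a move of 0.7 kcal/mol. Taking the counted pairs of the class together, 311 pairs of 235 reactions, the median size of a barrier's move is 0.6 kcal/mol, that of a gap's move 0.2 kcal/mol; 1.0 kcal/mol or less is the move of eight gaps in ten; of the 179 pairs whose gap is called at B3LYP/def2-SVP, the order at B3LYP-D3(BJ)/def2-SVP is the same in 159, the reverse in none and too close to call in 20; this pair is one of those counted. Where a further pair of the class comes in, the gap at B3LYP/def2-SVP carries over to B3LYP-D3(BJ)/def2-SVP as it is, within 1.0 kcal/mol in eight cases of ten; a barrier by itself moves by 0.6 kcal/mol in the median, at least twice as far as a gap (0.2 kcal/mol); these numbers are on the change of level alone, not on how true either level is. The gap of this pair moves by 0.7 kcal/mol, which lies within the 1.0 kcal/mol that covers eight cases of ten; the order of the two is too close to call at B3LYP/def2-SVP and called at B3LYP-D3(BJ)/def2-SVP, with the 3-furyl member the lower.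

How often such an estimate holds was counted on some computed cases of the class; for further cases it may hold less often.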